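Which bonds change in `C=C[C:5]#[N+:9][O-:6].O=C1C=C(Br)C(=O)[CH:1]=[CH:3]1>>C=C[C:5]1=[N:9][O:6][C@@H:1]2C(=O)C(Br)=CC(=O)[C@H:3]12`, and where does this step stand within its class? Two bonds have to be made, C5-C3 and O6-C1. As drawn, from left to right, this step is a 1,3-dipolar cycloaddition of a nitrile oxide to an alkene. The nitrile oxide is a chain of three atoms, C5, N9 and O6, with a triple bond C5-N9, a formal positive charge on N9 and a formal negative charge on O6; C5 carries a vinyl group. The alkene partner is a six-membered ring with two ketone carbonyls opposite each other, a bromine on one ring carbon, and the double bond C3-C1. C1 and C3 each carry one hydrogen and each is bonded to a carbonyl carbon. The carbonyl carbon at C1 is also bonded to the bromine-bearing carbon. No pair of atoms bonded on the left stands apart on the right: C3-C1 drops to a single bond, and C5-N9 is a double bond in the product. That product is one neutral molecule, in which a five-membered ring of C5, N9, O6, C1 and C3 is fused to the six-membered ring along C3-C1, with C1 and C3 each drawn as a stereocentre. Each reaction energy is taken between the separate, relaxed molecules of the two sides; electronic energies in the gas phase are used throughout; both levels are run on one set of geometries, from B3LYP-D3(BJ)/def2-SVP. For this step the calculation gives a reaction energy of -38.0 kcal/mol at M06-2X/def2-TZVP and of -42.4 kcal/mol at ωB97M-V/def2-TZVP, a shift of -4.4 kcal/mol. In this class, with 1,539 steps counted, the same change of level shifts the reaction energy by -4.3 kcal/mol in the median, by -5.1 kcal/mol to -3.3 kcal/mol in eight of ten; this step is among those counted and lies inside that span. Given a further step of the class, take 4.3 kcal/mol off its reaction energy at M06-2X/def2-TZVP to estimate the one at ωB97M-V/def2-TZVP, with a margin of 1.0 kcal/mol, as far as that span reaches from the median; such a margin covers the move from one level to the other and says nothing of the error left at the second. Worked on this step, -38.0 kcal/mol less 4.3 kcal/mol makes -42.3 kcal/mol, where ωB97M-V/def2-TZVP gives -42.4 kcal/mol; the difference, 0.1 kcal/mol, is inside the margin.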